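What does this step cost, and what does its transition state look like: `COc1ccc([C:3](c2cccc3ccccc23)=[CH2:1])c(OC)c1OC.C[CH:4]C>>COc1ccc([C:3](c2cccc3ccccc23)[CH2:1][CH:4](C)C)c(OC)c1OC`?

Start with what the drawing shows. C1 is a methylene carbon bearing two hydrogens, and it is doubly bonded to C3. C3 carries two aromatic groups: a naphthyl group and a phenyl ring with three methoxy groups. C4 is the radical carbon of the isopropyl radical, with two methyl groups and one hydrogen on it. Now the bonds: C1-C4 forms as a new bond, and C1-C3 becomes a single bond. In the product as drawn, the unpaired electron sits on C3.

The step is an addition of a carbon radical at the methylene end of a vinyl arene.

What would one expect from these structures? The forecaster reasoned that the new bond should outweigh the lost pi bond, with extra help from benzylic stabilisation. It concluded that the step should be clearly exothermic, and it expected an early transition state. The forecaster inferred that the forming bond should stay long there. The forecaster also reasoned that the radical would sit bound against the large aromatic surfaces. It thought that part of this binding should be lost in the attack geometry, and it expected a barrier raised by that loss.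

Now the transition state. The optimised structure has a C1-C4 length of 2.33 Å at the transition state, beside C1-C3 measuring 1.36 Å in the transition state. The guess of 2.32 Å for C1-C4 was 0.01 Å too short. Compare C1-C3 at 1.33 Å at the reactant end and C1-C3 at 1.51 Å in the path's last minimum.

Next, the energies: gas-phase electronic energy is meant, counted from the partners' complex. The origin of the coordinates and energies is OrbMol v2, which is a neural network potential. The calculation returns a 6.0 kcal/mol barrier. As to that height, the blind guess of 8.0 kcal/mol for the barrier lay 2.0 kcal/mol too high. The step closes with a reaction energy of -28.7 kcal/mol between the two end minima. A single arrangement and conformer of the partners was followed, and a lower one may exist. The potential imitates ωB97M-V with def2-TZVPD.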